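Dimethylcarbamoyl member: `C=[C:8]1[O:9][C:4](=O)[C@@:7]1(C)C(=O)N(C)C>>C=[C:8]=[C:7](C)C(=O)N(C)C.O=[C:4]=[O:9]`

2-pyridyl member: `C=[C:8]1[O:9][C:4](=O)[C@@:7]1(C)c1ccccn1>>C=[C:8]=[C:7](C)c1ccccn1.O=[C:4]=[O:9]`

As drawn, from left to right, either reaction is a loss of carbon dioxide from a 4-alkylidene beta-lactone to an allene.

One group gets swapped between the two structures: the group on C7 is a dimethylcarbamoyl group in the dimethylcarbamoyl member and a 2-pyridyl group in the 2-pyridyl member. The dimethylcarbamoyl group is tied to C7 through its carbonyl carbon, which also carries a nitrogen with two methyl groups. The 2-pyridyl group is tied to C7 through the ring carbon next to the ring nitrogen. The rest of the two molecules is identical.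

Each reactant is built on a four-membered lactone ring. Going round it: C4, O9, C8, C7. C4 is the lactone carbonyl carbon, C8 carries the exocyclic methylene, and C7 is quaternary, with a methyl group beside the swapped group. In both members C7-C4 and O9-C8 break, and no new link forms between atoms. C7-C8 rises to a double bond, and so does C4-O9. The swapped group sits directly on C7, one of the two atoms of the breaking bond C7-C4. The products are carbon dioxide, made of C4, O9 and the carbonyl oxygen, and an allene with C8 as its central carbon, between the methylene end and C7.

Both kinds of energy are computed on one set of geometries, optimised at B3LYP-D3(BJ)/def2-SVP, with the harmonic frequencies from there; a gap is called only where it is larger than 1.0 kcal/mol; all barriers here come from one level, B3LYP-D3(BJ)/def2-SVP, in the gas phase; either member's barrier starts from the reactant at its lowest located minimum; for the free energies every molecule counts as an ideal gas at 1 atm and 298.15 K.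

In electronic energy the barrier is 46.4 kcal/mol for the dimethylcarbamoyl member and 47.6 kcal/mol for the 2-pyridyl member: the two lie 1.2 kcal/mol apart, and the dimethylcarbamoyl member has the lower barrier.

The barriers in free energy are 42.6 kcal/mol for the dimethylcarbamoyl member and 43.6 kcal/mol for the 2-pyridyl member; at 1.0 kcal/mol apart the two are too close to call.

The change from electronic energy to free energy moves the dimethylcarbamoyl member's barrier by -3.8 kcal/mol and the 2-pyridyl member's by -4.0 kcal/mol; with its sign, as the 2-pyridyl member's barrier less the dimethylcarbamoyl member's, the gap reads +1.2 kcal/mol and then +1.0 kcal/mol: a move of 0.2 kcal/mol.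

Among 59 counted pairs that 50 reactions of the class form, 4.0 kcal/mol is the median size of a barrier's move and 0.6 kcal/mol that of a gap's; eight of ten gaps move by 0.8 kcal/mol or less; among the 42 pairs with a called gap in electronic energy the order is the same in free energy for 38, the other way round for none and too close to call for 4; this pair is among those counted.

With a further pair of the class in view, the gap in free energy is estimated as the gap in electronic energy, plus or minus 0.8 kcal/mol in eight cases of ten; the barriers themselves move at least twice as far: 4.0 kcal/mol in the median against 0.6 kcal/mol; what is counted is what the change of the kind of energy does to a pair's gap, not the error of the harmonic treatment.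

Here the gap moves by 0.2 kcal/mol, which is within the allowance of 0.8 kcal/mol; the order of the two is called in electronic energy and too close to call in free energy.

How often such an estimate holds was counted on some computed cases of the class; for further cases it may hold less often.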